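I start with what the forecaster had in front of it. It could see the structures, the bonds that change, the level and the medium. It could see no number from the calculation. It had no length, no energy and no bond order to lean on. I put myself in the same seat and write the step down as drawn: `CC(=O)O/[CH:5]=[CH:7]/[CH:8]=[CH2:1].Clc1ccccc1[CH:4]=[O:3]>>CC(=O)O[C@H:5]1[CH:7]=[CH:8][CH2:1][O:3][C@@H:4]1c1ccccc1Cl`.

The step drawn here, read from left to right, is a hetero-Diels-Alder reaction of a diene with a heterodienophile.

Next I name the molecules. Partner A is `[CH2:1]=[CH:8]/[CH:7]=[CH:5]/OC(C)=O`, which bears C1, C5, C7 and C8, and partner B is `[O:3]=[CH:4]c1ccccc1Cl`, which bears O3 and C4.

Now I read the labels. The chain of partner A runs C5, C7, C8, C1. C5 carries the ester group through an oxygen. C1 is the methylene end. In partner B, C4 is the aldehyde carbon, and it bears the chlorophenyl ring. O3 is the carbonyl oxygen. Two bonds form: C5-C4 and C1-O3. C7-C8 rises to a double bond. C5-C7 and C8-C1 drop to single bonds. C4-O3 drops to a single bond. That is the drawing, and I commit to it.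

Now the forecaster's line of thought. The forecaster mistakenly reasoned that the ester oxygen would make C5 the electron-rich end of the diene, though a donor on C5 in fact makes the far end, C1, the electron-rich one. It reasoned that C4 would be the electrophilic site. The forecaster concluded that C5-C4 would form ahead of C1-O3. It guessed a length for each forming bond, with C5-C4 the shorter and C1-O3 still long. The forecaster judged that this pair would be sluggish without a Lewis acid. It guessed a value for the barrier from that judgement. The forecaster reasoned that one bond would be substantially formed and the other barely begun. It expected an exothermic step, though not a strongly exothermic one. It therefore expected a central transition state.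

Now I open the calculation, and geometry comes first. This is the exo transition state, and the reacting atoms form a ring of six atoms. I take the carbon-carbon contact and find a C5-C4 distance of 2.16 Å at the transition state.

The forecast of 2.02 Å for C5-C4 was 0.14 Å too short, which counts as a hit.

I move to the carbon-oxygen contact, where the optimised structure has a C1-O3 distance of 1.88 Å.

The forecast of 2.50 Å for C1-O3 was 0.62 Å too long.

For scale, I look at the finished ring, which has a C5-C4 distance of 1.55 Å at the product end of the path and a C1-O3 distance of 1.41 Å.

Lengths are done. I want bond orders next, and the charges are IAO charges and the bond orders are of Wiberg's kind, in the IAO basis, at B3LYP-D3(BJ)/def2-SVP. The saddle point carries C5-C4 with a bond order of 0.39 at the transition state and C1-O3 with a bond order of 0.47. The old framework stands at C5-C7 with a bond order of 1.36, C8-C1 with a bond order of 1.37 and C4-O3 with a bond order of 1.37. The middle bond of the diene has C7-C8 with a bond order of 1.47.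

How far along is each forming bond? C5-C4 stands at 41% of its change in bond order, and C1-O3 stands at 48% of its change in bond order. On these numbers, the guess that C5-C4 would form ahead of C1-O3 does not hold. The two forming bonds have made 44% of their change in bond order on average. I also note a synchronicity of 0.92 at the transition state. The two new bonds are more evenly formed than the forecaster guessed.

The blind forecast that the transition state would be central holds: the saddle point is central.

I check the shape of the path as well. Along the path the bonds change in one stage.

Now the energies. Energies are given in electronic energy at ωB97M-V/def2-TZVP//B3LYP-D3(BJ)/def2-SVP in the gas phase and a barrier is counted from the separated molecules, unless something else is named.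

I begin with the orbitals of the two partners. The gap from the HOMO of partner A to the LUMO of partner B at B3LYP-D3(BJ)/def2-SVP, 4.1 eV, is smaller than the gap from the HOMO of partner B to the LUMO of partner A at B3LYP-D3(BJ)/def2-SVP, 6.1 eV.

Next comes the price of bending the two molecules into their saddle-point shapes. The electronic distortion energy of partner A at B3LYP-D3(BJ)/def2-SVP in the gas phase, 28.9 kcal/mol, is larger than that of partner B, 11.2 kcal/mol. Against that price I set an electronic interaction energy of -22.2 kcal/mol between the two distorted partners at the transition state at B3LYP-D3(BJ)/def2-SVP in the gas phase. The 28.9 kcal/mol of electronic energy to distort partner A, the 11.2 kcal/mol of electronic energy to distort partner B and the electronic interaction energy of -22.2 kcal/mol between them add up to the barrier of 17.9 kcal/mol in electronic energy above the separated molecules at B3LYP-D3(BJ)/def2-SVP in the gas phase.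

I look at the whole step from end to end, and I write down a reaction energy of -25.7 kcal/mol at ωB97M-V/def2-TZVP//B3LYP-D3(BJ)/def2-SVP in the gas phase, in electronic energy, between the separate, relaxed molecules of the two sides.

One question remains, the height of the climb. The calculation gives a barrier of 24.7 kcal/mol at ωB97M-V/def2-TZVP//B3LYP-D3(BJ)/def2-SVP in the gas phase, in electronic energy, above the separated molecules. The blind forecast of 22.0 kcal/mol for the barrier in electronic energy above the separated molecules at ωB97M-V/def2-TZVP//B3LYP-D3(BJ)/def2-SVP in the gas phase was 2.7 kcal/mol too low.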